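Two bonds have to be made in `C[N+:2](=[CH2:6])[CH2-:8].CO[C:1](C)=[CH2:4]>>CO[C@@:1]1(C)[CH2:8][N:2](C)[CH2:6][CH2:4]1`: C6-C4 and C8-C1. The step drawn here, read from left to right, is a 1,3-dipolar cycloaddition of an azomethine ylide to an alkene. The ylide `[CH2:6]=[N+:2]([CH2-:8])C` is a chain of three atoms, C6, N2 and C8. N2 carries a methyl group and the formal positive charge and is double-bonded to C6, a methylene end. C8, the other methylene end, carries the formal negative charge. The alkene `[CH2:4]=[C:1](C)OC` has a methylene end, C4, double-bonded to C1, and C1 bears a methoxy group and a methyl group. C6-N2 drops to a single bond, and C4-C1 drops to a single bond. In the product `CO[C@:1]1(C)[CH2:4][CH2:6][N:2](C)[CH2:8]1`, the new bonds close a five-membered ring with no formal charge: N2 is a neutral ring nitrogen, and C1 is a stereocentre. Measured from the separated molecules, the two barriers share one level, B3LYP-D3(BJ)/def2-SVP in the gas phase, which also gave geometries and harmonic frequencies; in this class two molecules meet at the saddle point. A barrier with zero-point energy is the electronic barrier plus the change in the energy that vibrations retain at absolute zero. This step's barrier is 2.7 kcal/mol in electronic energy and 4.5 kcal/mol with zero-point energy: a correction of +1.8 kcal/mol. 170 of this class's steps give a median correction of +1.5 kcal/mol; their middle four fifths span +1.1 kcal/mol to +1.9 kcal/mol; the step told here lies inside that range. Adding 1.5 kcal/mol to the electronic barrier of each of these steps gave the one with zero-point energy to within 0.4 kcal/mol in at least four cases in five: the margin to keep. Checked on this step itself: 4.2 kcal/mol from the rule, 4.5 kcal/mol from the calculation, a distance of 0.3 kcal/mol, inside the margin.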